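`C[O:8][CH:9](C)/[C:4](C)=[C:3](\C)N`

C3-O8 has to be made and C9-O8 has to be broken, and both belong to this reaction: `C[O:8][CH:9](C)/[C:4](C)=[C:3](\C)N>>C[O:8][C:3](C)(N)/[C:4](C)=[CH:9]\C`. A class here gathers steps in which the same bonds change; in this step a carbon-oxygen bond forms, a carbon-oxygen bond breaks, a carbon-carbon single bond becomes a double bond and a carbon-carbon double bond becomes a single bond; its fellow members are steps that start from one molecule, from two public data sets, recomputed here. The sorting looks at the changing bonds and at which of them share an atom, at nothing beyond in the molecule; the members hold up to 10 non-hydrogen atoms.

The starting material is a single open-chain molecule, with an ether and an enamine in one skeleton. Its reacting carbons run in a chain: C9, C4, C3. C9 is a saturated carbon that bears one hydrogen, a methyl group and the methoxy group, whose oxygen is O8. C4 is the middle carbon of the chain; it bears a methyl group and is joined to C3 by the double bond. C3 bears a methyl group and an amino group, and the nitrogen of that group sits directly on the alkene carbon. At the saddle point the reacting atoms C3, C4, C9 and O8 form a ring of four atoms. C4-C3 drops to a single bond and C9-C4 rises to a double bond. In the product C3 is a saturated carbon with no hydrogen, bearing the methoxy group, the amino group, a methyl group and C4, and C9 is now an alkene carbon with one hydrogen and a methyl group.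

On geometries from B3LYP-D3(BJ)/def2-SVP throughout: electronic energies in the gas phase, with barriers from the minimum at the reactant end of the path. The barrier of this step: 51.7 kcal/mol at B3LYP-D3(BJ)/def2-SVP; 56.4 kcal/mol at ωB97M-V/def2-TZVP; the move, +4.7 kcal/mol. Its class, 302 steps computed alike, has a median of +0.7 kcal/mol for that change, with eight of ten from -1.5 kcal/mol to +4.4 kcal/mol: this step lies over the upper end of that span. The class's median move, +0.7 kcal/mol, is smaller than the allowance, so it is the allowance that counts; take the barrier at B3LYP-D3(BJ)/def2-SVP of a next step computed alike and add the median of its class; the barrier at ωB97M-V/def2-TZVP should lie within 3.7 kcal/mol of that: it held in eight of ten or more of these steps. With nothing added this step's barriers at B3LYP-D3(BJ)/def2-SVP and at ωB97M-V/def2-TZVP lie 4.7 kcal/mol apart; the sum with the median, 52.4 kcal/mol, is 4.0 kcal/mol off, outside the allowance. The 302 steps counted include this step.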